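`C/[CH:4]=[CH:8]/CC#N.Fc1c(F)c(F)c([C:10](=[O:6])[O:7][OH:2])c(F)c1F>>C[C@@H:4]1[C@@H:8](CC#N)[O:2]1.Fc1c(F)c(F)c([C:10]([OH:6])=[O:7])c(F)c1F`

`C/[CH:4]=[CH:8]/CO.Fc1c(F)c(F)c([C:10](=[O:6])[O:7][OH:2])c(F)c1F>>C[C@H:4]1[C@H:8](CO)[O:2]1.Fc1c(F)c(F)c([C:10]([OH:6])=[O:7])c(F)c1F`

As drawn, from left to right, either reaction is an epoxidation of an alkene by a peracid (the Prilezhaev reaction).

One group changes: the substituent on C8 is a cyanomethyl group in the cyanomethyl member and a hydroxymethyl group in the hydroxymethyl member. C8 is itself a reacting atom, one of the two alkene carbons that bond to oxygen, and the group sits directly on it. Each group reaches C8 through a methylene carbon, with the cyano or hydroxyl end one atom further out. In both alkenes C4 and C8 are joined by the double bond, each carries one hydrogen, and C4 also bears a methyl group. The partner is the same peracid in both members: a benzene ring with five fluorines, its sixth position carrying C10, which holds the carbonyl oxygen O6 and the peroxy chain O7-O2-H2.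

O2 is the oxygen transferred to the alkene: C4-O2 and C8-O2 form, and O2-O7 breaks. O2-H2 breaks as well, and H2-O6 forms on the carbonyl oxygen of the peracid. C4-C8 drops to a single bond, C10-O6 drops to a single bond, and O7-C10 rises to a double bond. The products are an epoxide and pentafluorobenzoic acid. The epoxide is a three-membered ring of two carbons and one oxygen. In it, O2 bridges C4 and C8, with the methyl group on C4 and the changed group on C8.

The zero of both barriers is the separated molecules; one set of geometries, from B3LYP-D3(BJ)/def2-SVP, serves both levels; all barriers here are electronic energies in the gas phase; no lower barrier is named where the two lie within 1.0 kcal/mol.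

For the cyanomethyl member the barrier at M06-2X/def2-TZVP is 25.0 kcal/mol, for the hydroxymethyl member it is 17.7 kcal/mol; the gap is 7.3 kcal/mol, and the lower barrier is the hydroxymethyl member's.

The cyanomethyl member comes to a barrier of 20.6 kcal/mol at ωB97M-V/def2-TZVP, the hydroxymethyl member to one of 14.0 kcal/mol; between the two lies a gap of 6.6 kcal/mol, the hydroxymethyl member being the lower.

From M06-2X/def2-TZVP to ωB97M-V/def2-TZVP the cyanomethyl member's barrier moves by -4.4 kcal/mol and the hydroxymethyl member's by -3.7 kcal/mol; the gap, the hydroxymethyl member's barrier less the cyanomethyl member's, goes from -7.3 kcal/mol to -6.6 kcal/mol: a move of 0.7 kcal/mol.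

Taking the counted pairs of the class together, 570 pairs of 412 reactions, the same change of level moves a barrier by 4.1 kcal/mol in the median and a pair's gap by 0.2 kcal/mol, sizes without sign; eight of ten gaps move by 0.5 kcal/mol or less; where the gap is called at M06-2X/def2-TZVP, in 443 pairs, the order holds at ωB97M-V/def2-TZVP in 422, turns in none and is too close to call in 21; the count holds this pair too.

When a further pair of the class is taken up, what the gap is at M06-2X/def2-TZVP serves as the estimate at ωB97M-V/def2-TZVP, and 0.5 kcal/mol is what eight of ten keep within; a single barrier is another matter: its median move, 4.1 kcal/mol, is at least twice the gap's, 0.2 kcal/mol; what is counted is how the change of level carries through a pair, not the error of either level.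

With 0.7 kcal/mol, the move of this pair's gap lies beyond the 0.5 kcal/mol that eight of ten keep; and the order stands: the lower barrier is the hydroxymethyl member's at M06-2X/def2-TZVP and at ωB97M-V/def2-TZVP.

How often such an estimate holds was counted on some computed cases of the class; for further cases it may hold less often.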